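`N[C:6](=O)[CH:3](O)[CH3:9]`

As drawn, the reactant is lactamide: C3 bears a hydroxyl group and one hydrogen and is bonded to two further carbons, the methyl carbon C9 and the amide carbonyl carbon C6, which carries a doubly bonded oxygen and an amino group: `N[C:6](=O)[CH:3](O)[CH3:9]>>O[CH:3]=[CH2:9].N[CH:6]=O`. This step is classed by the bonds that change in it: a carbon-hydrogen bond forms, a carbon-carbon bond breaks, a carbon-hydrogen bond breaks and a carbon-carbon single bond becomes a double bond; the other members are steps that start from one molecule, taken from two public data sets and computed anew, that share this pattern. For the class it counts which bonds change and which of them share an atom, nothing else in the molecule; no member has more than 10 non-hydrogen atoms. The reacting atoms are C3, C6, C9 and H9, and H9 is one of the three hydrogens on C9. One molecule gives two in this step. The C9-H9 bond breaks and the C6-H9 bond forms, so H9 shifts between the two carbon neighbours of C3. The C3-C6 bond breaks in the same step, and this cut parts the molecule in two. The C3-C9 bond rises to a double bond. At the saddle point the reacting atoms form a ring of four atoms, running C3, C6, H9, C9. One product is vinyl alcohol, an enol, whose new double bond joins C3, now bearing the hydroxyl group and one hydrogen, to C9, now a methylene end. The other product is formamide, in which C6 now bears the former H9 in place of its bond to C3. Geometries from B3LYP-D3(BJ)/def2-SVP; on them electronic energies in the gas phase, barriers from the minimum at the reactant end of the path. From B3LYP/def2-SVP to B3LYP-D3(BJ)/def2-SVP this step's barrier goes from 96.6 kcal/mol to 96.3 kcal/mol: by -0.3 kcal/mol. For that change the class's median is -0.2 kcal/mol over 309 steps computed alike; eight of ten lie between -0.6 kcal/mol and +0.3 kcal/mol; this step lies inside that span. The class's median move is small, -0.2 kcal/mol, so it is the allowance that counts; the barrier at B3LYP-D3(BJ)/def2-SVP of a next step computed alike is estimated by its barrier at B3LYP/def2-SVP with the class's median added, give or take 0.5 kcal/mol: of the steps counted, eight of ten or more bear that out. This step itself: 96.6 kcal/mol at B3LYP/def2-SVP against 96.3 kcal/mol at B3LYP-D3(BJ)/def2-SVP, 0.3 kcal/mol apart; with the median added 96.4 kcal/mol, 0.1 kcal/mol apart: within the allowance. This step is itself among the 309 steps counted.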